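What do the drawn structures tell us before any energy is known? In `C/[N+:1]([CH2-:4])=[CH:8]\C#N` the nitrogen N1 carries a formal positive charge and a methyl group. On one side of it stands the methylene carbon C4 with a formal negative charge, on the other C8, which bears a cyano group. In `O=C(C(F)(F)F)[CH:9]=[CH2:7]` the terminal methylene carbon C7 is doubly bonded to C9, and C9 is attached to a carbonyl group that carries a trifluoromethyl group. C8-C7 forms and C4-C9 forms. The product `CN1C[C@H](C(=O)C(F)(F)F)C[C@H]1C#N` holds a five-membered ring. The transition state is exo, with the enone s-trans.

How high is the barrier likely to be? The forecaster reasoned that the ylide should be a good donor even with the cyano group damping it. It reasoned that the trifluoromethyl ketone should make the alkene a very reactive partner, so that the orbital gap would be small. A low but positive barrier was therefore expected. For the reaction energy, the forecaster argued that two pi bonds would be traded for two sigma bonds and a saturated ring, and it expected a strongly downhill step.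

Which convention has to be fixed before a number means anything? Here energies are given in electronic energy at ωB97M-V/def2-TZVP//B3LYP-D3(BJ)/def2-SVP in the gas phase, unless something else is named, and a barrier is counted from the separated molecules. For this saddle point the calculation finds a barrier of -5.7 kcal/mol in electronic energy above the separated molecules at ωB97M-V/def2-TZVP//B3LYP-D3(BJ)/def2-SVP in the gas phase. The blind forecast of 7.0 kcal/mol for the barrier in electronic energy above the separated molecules at ωB97M-V/def2-TZVP//B3LYP-D3(BJ)/def2-SVP in the gas phase came out 12.7 kcal/mol too high. Between the two sides stands a reaction energy of -60.6 kcal/mol in electronic energy between the separate, relaxed molecules of the two sides at ωB97M-V/def2-TZVP//B3LYP-D3(BJ)/def2-SVP in the gas phase. On that quantity, the blind forecast of -46.0 kcal/mol for the reaction energy in electronic energy between the separate, relaxed molecules of the two sides at ωB97M-V/def2-TZVP//B3LYP-D3(BJ)/def2-SVP in the gas phase came out 14.6 kcal/mol too high.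

What does the same saddle point give at other levels? On the geometries optimised at B3LYP-D3(BJ)/def2-SVP, the saddle point's and those of the minima on both sides, the barrier in electronic energy above the separated molecules in the gas phase comes to -10.0 kcal/mol at B3LYP-D3(BJ)/def2-SVP, -6.4 kcal/mol at B3LYP-D3(BJ)/def2-TZVP, -6.0 kcal/mol at M06-2X/def2-TZVP and -5.7 kcal/mol at ωB97M-V/def2-TZVP. Taken singly, set against B3LYP-D3(BJ)/def2-SVP, B3LYP-D3(BJ)/def2-TZVP//B3LYP-D3(BJ)/def2-SVP raises the barrier, counted from the separated molecules, by 3.6 kcal/mol, both in electronic energy in the gas phase. Likewise, set against B3LYP-D3(BJ)/def2-SVP, M06-2X/def2-TZVP//B3LYP-D3(BJ)/def2-SVP raises the barrier, counted from the separated molecules, by 4.0 kcal/mol, both in electronic energy in the gas phase.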